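In `COC(=O)c1cc[c:5]([O:2][C:1](SC)=[S:7])cc1>>COC(=O)c1cc[c:5]([S:7][C:1](SC)=[O:2])cc1`, C5-S7 forms and C5-O2 breaks. The step drawn here, read from left to right, is a 1,3 shift of an aryl group from oxygen to sulfur in O-aryl thiono compounds. C5 is the ring carbon opposite the ester group, and in the reactant it carries O2, which links the ring to C1. C1 also bears S7 as a doubly bonded sulfur, and it keeps its methylsulfanyl group on both sides of the arrow. The aryl group has to leave one end of the O2-C1-S7 unit and arrive at the other end. In the same step, O2-C1 rises to a double bond and C1-S7 drops to a single bond.

How high is the saddle point between these two structures? Is that height a single number, or does it move when the energies of the same geometries are worked out at another level of theory? And where does the step end, in energy, relative to its start?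

Unless something else is named, an energy here is an electronic energy at ωB97M-V/def2-TZVP on geometries from B3LYP-D3(BJ)/def2-SVP in the gas phase and a barrier is counted from the reactant at its lowest located minimum. The step faces a barrier of 39.9 kcal/mol at ωB97M-V/def2-TZVP//B3LYP-D3(BJ)/def2-SVP in the gas phase, in electronic energy, above the reactant at its lowest located minimum.

Keeping the structures of the saddle point and of the minima on both sides as B3LYP-D3(BJ)/def2-SVP gave them, the barrier in electronic energy above the reactant at its lowest located minimum in the gas phase is 38.7 kcal/mol at B3LYP-D3(BJ)/def2-SVP, 41.7 kcal/mol at M06-2X/6-311+G(d,p), 43.5 kcal/mol at M06-2X/6-31G(d), 36.9 kcal/mol at PBE0-D3(BJ)/def2-TZVP and 39.9 kcal/mol at ωB97M-V/def2-TZVP. Three of these numbers can also be read as shifts from the level that produced the geometries. Taking them in turn, set against B3LYP-D3(BJ)/def2-SVP, M06-2X/6-311+G(d,p)//B3LYP-D3(BJ)/def2-SVP raises the barrier, counted from the reactant at its lowest located minimum, by 3.0 kcal/mol; both barriers are in electronic energy in the gas phase. Next, set against B3LYP-D3(BJ)/def2-SVP, M06-2X/6-31G(d)//B3LYP-D3(BJ)/def2-SVP raises the barrier, counted from the reactant at its lowest located minimum, by 4.8 kcal/mol; both barriers are in electronic energy in the gas phase. In the third comparison, set against B3LYP-D3(BJ)/def2-SVP, PBE0-D3(BJ)/def2-TZVP//B3LYP-D3(BJ)/def2-SVP lowers the barrier, counted from the reactant at its lowest located minimum, by 1.8 kcal/mol; both barriers are in electronic energy in the gas phase.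

The path ends at `COC(=O)c1cc[c:5]([S:7][C:1](=[O:2])SC)cc1`, where the ring carries S7 and C1 carries O2 as its carbonyl oxygen. The step has a reaction energy of -13.1 kcal/mol at B3LYP-D3(BJ)/def2-SVP in the gas phase, in electronic energy, between the minima at the two ends of the path. It also has a reaction energy of -14.3 kcal/mol at ωB97M-V/def2-TZVP//B3LYP-D3(BJ)/def2-SVP in the gas phase, in electronic energy, between the minima at the two ends of the path.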